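Two bonds have to be made, and the reaction as drawn names their atoms: `Cc1ccc([C:1]#[N+:6][N-:4]C)cc1.N#CC[N:7]=[CH2:8]>>Cc1ccc([C:1]2=[N:6][N:4](C)[CH2:8][N:7]2CC#N)cc1`. C1-N7 forms between the carbon that carries the methylphenyl ring and the imine nitrogen. N4-C8 forms between the nitrogen bearing the methyl group and the methylene end of the imine. N7-C8 drops to a single bond, and C1-N6, drawn triple on the left, stands double on the right. No pair of atoms comes apart. The product carries a five-membered ring holding C1, N6, N4, C8 and N7, with the cyanomethyl group on N7.

As drawn, from left to right, this step is a 1,3-dipolar cycloaddition of a nitrile imine to an imine.

At which level was the path between these two ends located? The saddle point and the minima on both sides were optimised at B3LYP-D3(BJ)/def2-SVP in the gas phase. At the saddle point the reacting atoms form a ring of five atoms. Every other level in this text is a single point on those same structures.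

What does a change of level do to the barrier on these structures, and what does it do to the reaction energy? One convention covers the energies from here on: unless the sentence names something else, read every energy as electronic energy at B3LYP-D3(BJ)/def2-SVP in the gas phase and every barrier as measured from the complex of the two partners.

Take the shifts in the barrier one level at a time. Going from B3LYP-D3(BJ)/def2-SVP to B3LYP/6-31G(d)//B3LYP-D3(BJ)/def2-SVP, in electronic energy in the gas phase, moves the barrier, counted from the complex of the two partners, by 0.1 kcal/mol: the two values count as about the same. A second single point stays with that basis set: going from B3LYP-D3(BJ)/def2-SVP to B3LYP-D3(BJ)/6-31G(d)//B3LYP-D3(BJ)/def2-SVP, in electronic energy in the gas phase, lowers the barrier, counted from the complex of the two partners, by 1.2 kcal/mol. The third brings another functional and another basis set: going from B3LYP-D3(BJ)/def2-SVP to PBE0-D3(BJ)/def2-TZVP//B3LYP-D3(BJ)/def2-SVP, in electronic energy in the gas phase, moves the barrier, counted from the complex of the two partners, by 0.4 kcal/mol: the two values count as about the same.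

How high, then, is the barrier itself at each level? The optimised structures start the series with a barrier of 8.6 kcal/mol above the complex of the two partners, in electronic energy at B3LYP-D3(BJ)/def2-SVP in the gas phase. The first single point has a barrier of 8.5 kcal/mol above the complex of the two partners, in electronic energy at B3LYP/6-31G(d)//B3LYP-D3(BJ)/def2-SVP in the gas phase. The second has a barrier of 7.4 kcal/mol above the complex of the two partners, in electronic energy at B3LYP-D3(BJ)/6-31G(d)//B3LYP-D3(BJ)/def2-SVP in the gas phase. The third has a barrier of 8.2 kcal/mol above the complex of the two partners, in electronic energy at PBE0-D3(BJ)/def2-TZVP//B3LYP-D3(BJ)/def2-SVP in the gas phase.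

What remains is the energy between the two ends of the path. The optimised minima give a -51.9 kcal/mol reaction energy between the minima at the two ends of the path, in electronic energy at B3LYP-D3(BJ)/def2-SVP in the gas phase. The first single point on them yields a -50.4 kcal/mol reaction energy between the minima at the two ends of the path, in electronic energy at B3LYP/6-31G(d)//B3LYP-D3(BJ)/def2-SVP in the gas phase. The second yields a -51.5 kcal/mol reaction energy between the minima at the two ends of the path, in electronic energy at B3LYP-D3(BJ)/6-31G(d)//B3LYP-D3(BJ)/def2-SVP in the gas phase. The third yields a -57.5 kcal/mol reaction energy between the minima at the two ends of the path, in electronic energy at PBE0-D3(BJ)/def2-TZVP//B3LYP-D3(BJ)/def2-SVP in the gas phase.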